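Student: In the drawing below, which atom is most negative at the transition state of the three places, perhaps the methylene carbon of the small ring?

Tutor: Here is the reaction as drawn: `N[CH:4]=[O:8].O=[C:7]1O[CH2:2]1>>N[CH:4]1[O:8][C:7](=O)O[CH2:2]1`. One partner is an amide whose carbonyl carbon bears a hydrogen, `N[CH:4]=[O:8]`. The other is a three-membered lactone ring, `O=[C:7]1O[CH2:2]1`. The product `N[CH:4]1[O:8][C:7](=O)O[CH2:2]1` is a five-membered cyclic carbonate with an amino group on the ring. The bonds C4-C2 and C7-O8 form, and C2-C7 breaks. In the computed path, where the path begins, the two partners lie side by side in one complex.

Reactant end of the path, transition state, product end: in that order, the labelled atoms' IAO charges, at B3LYP-D3(BJ)/def2-SVP, in e: C2 -0.13, -0.26, -0.06; C7 0.55, 0.61, 0.65; O8 -0.50, -0.39, -0.38; C4 0.32, 0.31, 0.17.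

C2 is the methylene carbon of the three-membered ring, sitting between the ring oxygen and the lactone carbonyl carbon, and of the three places it is at the transition state that C2 is most negative: by 0.13 e against the reactant end of the path, by 0.20 e against the product end. O8 is the carbonyl oxygen of the amide, and among the labelled atoms O8 has become more positive by 0.11 e on the way to the transition state, more than any other.

Again reactant end, transition state, product end of the path: the Wiberg orders (IAO basis, at B3LYP-D3(BJ)/def2-SVP) of the bonds that change: C4-C2 0.00, 0.21, 0.97; C7-O8 0.01, 0.65, 1.05; C2-C7 0.96, 0.49, 0.00; C4-O8 1.70, 1.16, 0.85.

C7-O8 joins the amide oxygen to the lactone carbonyl carbon, while C4-C2 joins the amide carbon to the methylene group; among the bonds that form or break the one furthest along at the transition state is C7-O8, which forms, at 62% of its change in bond order; the one least far along is C4-C2, which forms, at 21%. A synchronicity of 1 would mean that the bonds that form or break (C4-C2, C7-O8 and C2-C7) have all gone through the same share of their change in bond order at the transition state; it is 0.74, and the bonds that only change their order are not counted in it.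

Added up over the changing bonds that end at one atom, the Wiberg orders at the reactant end of the path, at the transition state and at the product end come to: C2 (C4-C2 and C2-C7): 0.96, 0.70, 0.97, lowest at the transition state; O8 (C7-O8 and C4-O8): 1.71, 1.81, 1.90, at the transition state neither lowest nor highest by as much as 0.10. Of every 100 labelled atoms, in the steps computed for this set as this one was, that have two or more changing bonds and are more negative at the transition state than at either end of the path, the sum of these bonds' orders is lowest at the transition state, by 0.10 or more against both ends, in 95, neither lowest nor highest by that much in 5, and highest in 0; C2 is one of the 95 with the lowest sum at the transition state.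

With the four reacting atoms C2, C4, O8 and C7 closed into a ring at the transition state, the calculation gives a barrier of 47.9 kcal/mol in electronic energy above the separated molecules at ωB97M-V/def2-TZVP//B3LYP-D3(BJ)/def2-SVP in the gas phase.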